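How do `C[C:5](F)=[C:2]=O` and `COC(=O)OC[CH:9]=[O:7]` join up, and how high is the pass between them?

Good question, and it is best to read the drawings before touching any number. In the ketene, C5 carries a fluorine and a methyl group and is double-bonded to C2, and C2 carries the ketene oxygen. In the aldehyde, C9 carries a hydrogen and a methylene group that leads on to the carbonate, and C9 is double-bonded to O7. Now compare the product, `COC(=O)OC[C@@H:9]1[O:7][C:2](=O)[C@@:5]1(C)F`, which holds a four-membered ring. Two new bonds are needed: C5-C9 forms and C2-O7 forms. Meanwhile C5-C2 drops to a single bond, and C9-O7 drops to a single bond.

What might happen from these structures alone? A forecaster reasoned that C2 would be the electrophilic site of the ketene and that the fluorine on C5 would make it still more so. It expected O7 to approach C2 with a lone pair as the opening event. That contact should leave negative charge spread over the ketene fragment and positive charge on C9. Only after that contact was largely made would C5 swing in and bond to C9. The forecaster argued that the methylene with its carbonate would give C9 no help with the positive charge, and it expected the second event to lag. The forecaster thought that such charge separation would be demanding with no acid or polar medium around it, and it reasoned that the building ring would add to the cost. It judged that the saddle would be central. The forecaster also expected C2-O7 to form before C5-C9, with a recognisable pause that would give the path two stages.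

Now let us walk along the path, and two conventions come with the walk. Here, barriers are counted from the complex of the two partners; unless something else is named they are given in electronic energy, in the gas phase, at B3LYP-D3(BJ)/def2-SVP. For the bonds, the charges are IAO charges and the bond orders are of Wiberg's kind, in the IAO basis.

Keep your eye on the two new contacts, C5-C9 and C2-O7, and begin near the reactant end. At 3% of the stretch of the path in which the bonds change the electronic energy at B3LYP-D3(BJ)/def2-SVP in the gas phase is 12.8 kcal/mol above the complex of the two partners, with C5-C9 at 2.59 Å (bond order 0.05), C2-O7 at 2.24 Å (0.08). Next, look at the same two contacts at the top of the climb. At 27% of that stretch the energy is 21.1 kcal/mol, with C5-C9 at 2.36 Å (bond order 0.25), C2-O7 at 1.84 Å (0.37).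

Where does the transition state lie? The transition state lies at 27% of the stretch of the path in which the bonds change. The blind forecast that the transition state would be central does not hold: judged by how far the bond changes have come, the transition state is early.

How high is this pass? The calculation gives a 21.1 kcal/mol barrier in electronic energy above the complex of the two partners at B3LYP-D3(BJ)/def2-SVP in the gas phase. Right beside it stands a 23.3 kcal/mol barrier in electronic energy above the complex of the two partners at ωB97M-V/def2-TZVP//B3LYP-D3(BJ)/def2-SVP in the gas phase. The blind forecast of 31.0 kcal/mol for the barrier in electronic energy above the complex of the two partners at B3LYP-D3(BJ)/def2-SVP in the gas phase came out 9.9 kcal/mol too high.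

Do the two new bonds change together or one after the other? Take each bond in turn. C2-O7 is half changed at 34% of the stretch of the path in which the bonds change, and C5-C9 is half changed at 43% of that stretch. The blind forecast that C2-O7 would change before C5-C9 along the path has the numbers leaning in its favour: they put C2-O7 ahead, though not by enough on every measure for a firm call.

That leaves the shape of the whole path. The forecast that the path would run in two stages does not hold: the path has a single stage.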